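The forecaster could see the structures and the bonds that change, but it could see no number from the calculation. The step as drawn runs `Br/[CH:6]=[CH:3]/[O:4][CH2:5][C:2]#[CH:7]>>Br[C@H:6]([CH:7]=[C:2]=[CH2:5])[CH:3]=[O:4]`. The step drawn here, read from left to right, is a propargyl Claisen-type [3,3]-sigmatropic rearrangement to an allene.

Start with the drawing. In the reactant, C6 carries the bromine and is double-bonded to C3. C3 is joined to O4, O4 to the methylene carbon C5, and C5 to C2, which is triple-bonded to the terminal carbon C7. In the product, C6-C7 is a new bond and O4-C5 is lost. C3-O4 rises to a double bond, C6-C3 drops to a single bond, C5-C2 rises to a double bond, and C2-C7 goes from triple to double. C5, C2 and C7 make up the allene, and C3 and O4 make up the aldehyde group.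

From these structures the forecaster had to reason toward a barrier, two distances and a position on the path. The forecaster reasoned that the bromine on C6 should slightly reduce the electron density pushed toward C7. It reasoned that the linear C7 must bend toward the allene geometry and that this should add a cost. The forecaster concluded that the barrier should lie slightly above that of a plain aliphatic case. The forecaster thought the carbon-oxygen bond should be the weaker and more polar one and should stretch somewhat more than the new carbon-carbon bond forms. It thought bond making and bond breaking should both be partly advanced. The forecaster concluded that the transition state should lie centrally between reactant and product.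

What has to be known about the climb? A height means nothing until its terms are fixed. Unless something else is named, an energy here is an electronic energy at B3LYP-D3(BJ)/def2-TZVP on geometries from B3LYP-D3(BJ)/def2-SVP in the gas phase, and a barrier is counted from the minimum at the reactant end of the path. On those terms the calculation gives a 23.7 kcal/mol barrier in electronic energy above the minimum at the reactant end of the path at B3LYP-D3(BJ)/def2-TZVP//B3LYP-D3(BJ)/def2-SVP in the gas phase. The blind forecast of 28.5 kcal/mol for the barrier in electronic energy above the minimum at the reactant end of the path at B3LYP-D3(BJ)/def2-TZVP//B3LYP-D3(BJ)/def2-SVP in the gas phase was 4.8 kcal/mol too high.

And the two ends of the path? The balance of the step is a reaction energy in electronic energy between the minima at the two ends of the path at B3LYP-D3(BJ)/def2-TZVP//B3LYP-D3(BJ)/def2-SVP in the gas phase that comes to -27.1 kcal/mol.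

Now the geometry, beginning with the bond that is lost. A stretch needs a starting value, and the reactant supplies O4-C5 at 1.42 Å at the reactant end of the path. The optimised saddle point has O4-C5 at 1.81 Å at the transition state. The forecast of 1.95 Å for O4-C5 was 0.14 Å too long, which counts as a hit.

The new bond needs a yardstick too, and the computed product supplies C6-C7 at 1.49 Å at the product end of the path. The saddle point shows C6-C7 at 2.21 Å at the transition state. The forecast of 2.25 Å for C6-C7 was 0.04 Å too long, which counts as a hit.

Distances alone cannot say what has happened to the bonding, so the next question needs another measure. Charges are IAO charges and bond orders are Wiberg bond orders in the IAO basis, at B3LYP-D3(BJ)/def2-SVP. What do the atoms of the breaking bond carry? The reactant end of the path has -0.32 e on O4 at the reactant end of the path and -0.05 e on C5. The saddle point has -0.38 e on O4 at the transition state and -0.12 e on C5. The atoms of the new bond come next. The reactant end has -0.27 e on C6 at the reactant end of the path and -0.20 e on C7, and the saddle point has -0.23 e on C6 at the transition state and -0.16 e on C7.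

What do the bonds themselves look like at that point? The two drawn as forming and breaking appear as C6-C7 with a bond order of 0.32 and O4-C5 with a bond order of 0.51. Around C3 the saddle point has C6-C3 with a bond order of 1.48 beside C3-O4 with a bond order of 1.36. Around C2 it has C5-C2 with a bond order of 1.36 beside C2-C7 with a bond order of 2.46.

How far has each bond come? C6-C7 has covered 31% of the way to its product bond order. O4-C5 has covered 46% of the way to its product bond order. On average the two forming and breaking bonds stand at 38% of their change in bond order. The blind forecast that the transition state would be central does not hold: the saddle point is early.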